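Which bonds have to be made and which have to be broken in `C1C[C:2](=[O+:6][O-:5])C1.COC(=O)C(C)(C)[SH:4]>>COC(=O)C(C)(C)[S:4][C:2]1([O:6][OH:5])CCC1`?

C2-S4 and O5-H4 have to be made, and S4-H4 has to be broken.

As drawn, from left to right, this step is an addition of the S-H bond of a single thiol molecule across a carbonyl oxide, computed in the gas phase.

The carbonyl oxide, `[O-:5][O+:6]=[C:2]1CCC1`, is built on a ring of four carbons. C2 is the ring carbon that carries the oxygen chain: it has a double bond to O6, which bears the formal positive charge, and O6 is joined to O5, which bears the formal negative charge. Two ring methylene groups flank C2. The thiol, `COC(=O)C(C)(C)[SH:4]`, has H4 on S4, and S4 stands on a carbon that carries two methyl groups and a methyl ester group. The product side holds one molecule, `COC(=O)C(C)(C)[S:4][C:2]1([O:6][OH:5])CCC1`. H4 passes from S4 to O5, which turns the end of the oxygen chain into a hydroperoxy group. S4 is now bonded to C2, and C2-O6 drops to a single bond. C2 carries four single bonds: to S4, to O6 and to its two ring neighbours. The product is drawn with no formal charges.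

By reaction energy is meant the difference between the separate, relaxed molecules of the two sides; the energies are electronic, in the gas phase; one set of geometries, optimised at B3LYP-D3(BJ)/def2-SVP, serves both levels.

At B3LYP-D3(BJ)/def2-SVP this step's reaction energy is -51.8 kcal/mol; at B3LYP-D3(BJ)/def2-TZVP it is -44.4 kcal/mol: a shift of +7.4 kcal/mol.

Over 92 counted steps of this class, the median shift is +6.0 kcal/mol, with eight of ten between +5.2 kcal/mol and +7.4 kcal/mol; this step, one of those counted, lies at the upper end of that span.

As to a further step of the class, its reaction energy at B3LYP-D3(BJ)/def2-SVP plus 6.0 kcal/mol stands for the one at B3LYP-D3(BJ)/def2-TZVP, allowing 1.4 kcal/mol, that span's farthest reach from its median; the margin tells how well the one level can stand in for the other in this class, not how accurate either is.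

Applied to this step, the rule turns -51.8 kcal/mol into -45.8 kcal/mol (plus 6.0 kcal/mol), against -44.4 kcal/mol at B3LYP-D3(BJ)/def2-TZVP, 1.4 kcal/mol away, inside the margin; without the median shift the two values lie 7.4 kcal/mol apart.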